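Look at what sits on the reacting atoms in this reaction: `COc1cccc(/[CH:5]=[CH:6]/C(=[OH+])[CH:7]=[CH2:1])c1>>COc1cccc([C@H:5]2[CH2:1][CH+:7]C(O)=[CH:6]2)c1`. Start on the left. C5 carries a phenyl ring, and that ring bears a methoxy group meta to C5. C5 is double-bonded to C6. C6 is joined to a carbon that bears an oxygen, and the positive charge is drawn on that protonated carbonyl oxygen. The oxygen-bearing carbon also holds C7, and C7 is double-bonded to C1, a terminal methylene carbon. What do you have, then? A chain of five carbons with a double bond on either side of the oxygen-bearing carbon, and its two ends are C1 and C5.

Now go to the right-hand side. The product as drawn holds a five-membered carbocycle. Which atoms make it up? Walk round it: C5, C1, C7, the oxygen-bearing carbon, C6, and back to C5. The oxygen is now a hydroxyl group, a double bond joins its carbon to C6, and the positive charge is drawn on C7. The phenyl ring stays on C5, which is now a stereocentre.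

So which bonds change? One new bond forms, C1-C5. C1-C7 drops to a single bond, and C6-C5 drops to a single bond as well.

As drawn, from left to right, this step is a Nazarov cyclisation.

Now you walk along the path. By bond order is meant the Wiberg bond order in the IAO basis. Energies are given in electronic energy at B3LYP-D3(BJ)/def2-SVP in the gas phase, unless something else is named, and a barrier is counted from the minimum at the reactant end of the path. Keep your eye on the two atoms that have to meet, C1 and C5. 2% into the stretch of the path in which the bonds change, the electronic energy at B3LYP-D3(BJ)/def2-SVP in the gas phase stands at 9.8 kcal/mol above the minimum at the reactant end of the path; C1-C5 is 2.64 Å long (bond order 0.07).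

In how many stages does the path run? The path runs in one stage. And where does the transition state lie? The transition state lies at 59% of the stretch of the path in which the bonds change, and judged by how far the bond changes have come, the transition state is central. What do you find at C1-C5 there? 59% into the stretch of the path in which the bonds change, the electronic energy at B3LYP-D3(BJ)/def2-SVP in the gas phase stands at 23.8 kcal/mol above the minimum at the reactant end of the path; C1-C5 is 1.97 Å long (bond order 0.51). How high is this point for the molecule? The calculation gives a barrier in electronic energy above the minimum at the reactant end of the path at B3LYP-D3(BJ)/def2-SVP in the gas phase that comes to 23.8 kcal/mol. Right beside it stands a barrier in electronic energy above the minimum at the reactant end of the path at ωB97M-V/def2-TZVP//B3LYP-D3(BJ)/def2-SVP in the gas phase that comes to 20.4 kcal/mol.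

Walk on along the path and look at C1-C5 once again. 74% into the stretch of the path in which the bonds change, the electronic energy at B3LYP-D3(BJ)/def2-SVP in the gas phase stands at 20.8 kcal/mol above the minimum at the reactant end of the path; C1-C5 is 1.76 Å long (bond order 0.75). The point at 74% of that stretch is not the path's end: its energy stands 7.4 kcal/mol above the minimum at the product end of the path. For the step as a whole, the calculation arrives at a reaction energy of 13.4 kcal/mol in electronic energy between the minima at the two ends of the path at B3LYP-D3(BJ)/def2-SVP in the gas phase.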